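Start with the groups, straight from the structures: `Fc1ccc([C:1]#[N+:2][CH2-:3])cc1.C[C:4]#[C:7]c1ccoc1>>C[C:4]1=[C:7](c2ccoc2)[C:1](c2ccc(F)cc2)=[N:2][CH2:3]1`. You have two molecules on the left. C1 carries a phenyl ring with a fluorine para to it, and a triple bond joins C1 to N2, which bears the formal positive charge. Beyond N2 stands C3, a methylene end with two hydrogens and the formal negative charge. In the alkyne, C4 carries a methyl group, and C7 carries a furan ring, attached through the carbon once removed from the ring oxygen.

As drawn, from left to right, this step is a 1,3-dipolar cycloaddition of a nitrile ylide to an alkyne.

Which atoms meet? Read the labels across the arrow. C1 meets C7, and C1-C7 is a new bond. C3 meets C4, and C3-C4 is a new bond. Those are the two bonds that form, and none breaks. What becomes of the alkyne? The C7-C4 triple bond drops to a double bond. And the two formal charges? You will find neither of them on the right.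

What do you have at the end? One neutral molecule with a new five-membered ring. The ring is made of C1, N2, C3, C4 and C7. In it, C1 bears the fluorophenyl ring and a double bond to N2, C3 is a methylene carbon with its two hydrogens, C4 bears the methyl group, and C7 bears the furan ring.

Gas phase, electronic energies, barriers from the separated molecules; the geometries come from B3LYP-D3(BJ)/def2-SVP. From B3LYP-D3(BJ)/def2-SVP to ωB97M-V/def2-TZVP this step's barrier goes from 7.2 kcal/mol to 10.1 kcal/mol: by +2.9 kcal/mol. Over 31 steps of the class, computed alike, that change has a median of +3.0 kcal/mol; its middle eight tenths run from +2.4 kcal/mol to +4.9 kcal/mol: this step lies inside that span. The barrier at B3LYP-D3(BJ)/def2-SVP with the class's median added came within 1.9 kcal/mol of the barrier at ωB97M-V/def2-TZVP in eight of ten or more of these steps: allow for as much on a next step of the class. For this step too the sum came within the allowance: 10.2 kcal/mol, 0.1 kcal/mol from its barrier at ωB97M-V/def2-TZVP; without the median added the miss is 2.9 kcal/mol; this step is itself among the 31 steps counted.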